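Start with what the drawing allows and nothing beyond it. In `O=[N+]([O-])[CH2:5][C@H:7](C(F)(F)F)[O:3][CH:4]=[O:2]`, C5 carries a nitro group and the hydrogen H5, and its neighbour C7 carries a trifluoromethyl group and O3, the oxygen of the ester group; that oxygen is joined to C4, which is double-bonded to O2. The whole step, as drawn, is `O=[N+]([O-])[CH2:5][C@H:7](C(F)(F)F)[O:3][CH:4]=[O:2]>>[OH:2][CH:4]=[O:3].O=[N+]([O-])/[CH:5]=[CH:7]\C(F)(F)F`. As drawn, from left to right, this step is an ester pyrolysis (syn elimination of an acid from a carboxylic or carbonic ester).

What has to change? The H5-O2 bond forms, H5-C5 breaks and C7-O3 breaks. C5-C7 rises to a double bond, O3-C4 rises to a double bond, and C4-O2 drops to a single bond. At the saddle point the reacting atoms form a ring of six atoms. That saddle point and the minima on both sides were optimised at B3LYP-D3(BJ)/def2-SVP in the gas phase, and every other level here is a single point on those structures. Two things remain open. How high is the barrier at each level? And what reaction energy does each level give?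

A number needs its terms first: unless something else is named, an energy here is an electronic energy at B3LYP-D3(BJ)/def2-SVP in the gas phase and a barrier is counted from the reactant at its lowest located minimum. At the level of the geometry, the climb comes out as a 48.4 kcal/mol barrier at B3LYP-D3(BJ)/def2-SVP in the gas phase, in electronic energy, above the reactant at its lowest located minimum. What does a change of basis set alone give? The calculation has a 48.8 kcal/mol barrier at B3LYP-D3(BJ)/def2-TZVP//B3LYP-D3(BJ)/def2-SVP in the gas phase, in electronic energy, above the reactant at its lowest located minimum. And a different functional on the first basis set? Here the answer is a 49.0 kcal/mol barrier at PBE0-D3(BJ)/def2-SVP//B3LYP-D3(BJ)/def2-SVP in the gas phase, in electronic energy, above the reactant at its lowest located minimum. A third functional on that basis set brings a 52.2 kcal/mol barrier at ωB97X-D/def2-SVP//B3LYP-D3(BJ)/def2-SVP in the gas phase, in electronic energy, above the reactant at its lowest located minimum.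

Now the two sides of the step, `O=CO[C@H](C[N+](=O)[O-])C(F)(F)F` against `O=CO` and `O=[N+]([O-])/C=C\C(F)(F)F`. The level of the geometry has a 27.2 kcal/mol reaction energy at B3LYP-D3(BJ)/def2-SVP in the gas phase, in electronic energy, between the separate, relaxed molecules of the two sides. The change of basis set brings a 21.3 kcal/mol reaction energy at B3LYP-D3(BJ)/def2-TZVP//B3LYP-D3(BJ)/def2-SVP in the gas phase, in electronic energy, between the separate, relaxed molecules of the two sides. The second functional brings a 30.4 kcal/mol reaction energy at PBE0-D3(BJ)/def2-SVP//B3LYP-D3(BJ)/def2-SVP in the gas phase, in electronic energy, between the separate, relaxed molecules of the two sides. The third brings a 29.2 kcal/mol reaction energy at ωB97X-D/def2-SVP//B3LYP-D3(BJ)/def2-SVP in the gas phase, in electronic energy, between the separate, relaxed molecules of the two sides.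

How large is each shift in the barrier against the geometry's own level? Take the basis set first. With B3LYP-D3(BJ)/def2-SVP as the reference, B3LYP-D3(BJ)/def2-TZVP//B3LYP-D3(BJ)/def2-SVP moves the barrier, counted from the reactant at its lowest located minimum, by no more than 0.4 kcal/mol, in electronic energy in the gas phase: the two values count as about the same. The second functional comes next. With B3LYP-D3(BJ)/def2-SVP as the reference, PBE0-D3(BJ)/def2-SVP//B3LYP-D3(BJ)/def2-SVP moves the barrier, counted from the reactant at its lowest located minimum, by no more than 0.6 kcal/mol, in electronic energy in the gas phase: the two values count as about the same. Then the third. With B3LYP-D3(BJ)/def2-SVP as the reference, ωB97X-D/def2-SVP//B3LYP-D3(BJ)/def2-SVP gives a barrier, counted from the reactant at its lowest located minimum, that is 3.8 kcal/mol higher, in electronic energy in the gas phase.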